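Start with the drawing and the groups that sit on and next to the reacting atoms: `[H]/N=[C:8](/[NH:5]N)[CH2:9]C>>C[CH3:9].N=[C:8]=[N:5]N`. This step is classed by the bonds that change in it: a carbon-hydrogen bond forms, a carbon-carbon bond breaks, a hydrogen-nitrogen bond breaks and a carbon-nitrogen single bond becomes a double bond; the other members are steps that start from one molecule, taken from two public data sets and computed anew, that share this pattern. The class takes in which changing bonds share an atom and leaves out all else in a structure; in size the members go up to 9 non-hydrogen atoms.

What do you have on the left? You have one molecule, built round C8. Three neighbours sit on that carbon: a doubly bonded nitrogen with one hydrogen of its own, the methylene carbon C9 of an ethyl group, and N5. C9 carries two hydrogens and a methyl group. N5 carries H5 and an amino group, and its bond to C8 is drawn single. Now look at where H5 stands relative to C9. Two bonds separate N5 from C9, with C8 between them. Which bonds change, and between which atoms? H5 leaves N5, so the N5-H5 bond breaks, and the new C9-H5 bond forms. The C9-C8 bond breaks in the same step. The N5-C8 bond rises to a double bond. At the saddle point, H5, N5, C8 and C9 make up a ring of four atoms. What leaves on the right? Two molecules. C9 has taken H5 and departs with its methyl group as ethane, `CC`. The other product is `N=[C:8]=[N:5]N`, where C8 now bears two double bonds, one to each nitrogen, and N5 bears the amino group and no hydrogen.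

The two barriers are taken from the minimum at the reactant end of the path; one level serves throughout, B3LYP-D3(BJ)/def2-SVP, for geometries and harmonic frequencies too; free energies are for an ideal gas at 1 atm, 298.15 K; in this class one molecule passes through the saddle point. To the electronic barrier are added the changes in zero-point energy and thermal enthalpy and the entropy term, which is minus the temperature times the change in entropy. This step's barrier goes from 94.4 kcal/mol in electronic energy to 87.5 kcal/mol in free energy: by -6.9 kcal/mol. By itself the entropy term is -0.3 kcal/mol: on one molecule's way to the saddle point, translation and nearly all rotation stay as they were. Over 163 counted steps of the class: a median correction of -5.2 kcal/mol, -7.4 kcal/mol to -3.5 kcal/mol for four in five; this step's correction lies inside that range. Taking 5.2 kcal/mol off the electronic barrier of each of these steps gave the one in free energy to within 2.2 kcal/mol in at least four cases in five: the margin to keep. For this step the median correction gives 89.2 kcal/mol, the computed barrier 87.5 kcal/mol: a gap of 1.7 kcal/mol, inside the margin.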